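Let us put the two partners on the board: `C[C:3]#[N+:1][S-:4]` and `FC(F)(F)[N:6]=[CH2:8]`. On the left stands the dipole, a chain of three atoms: C3 is triple-bonded to N1, and N1 is bonded to S4, with a formal plus on N1 and a formal minus on S4. C3 also carries a methyl group. On the right we have a methylene end, C8, double-bonded to N6, and N6 carries the trifluoromethyl group.

The dipole offers two ends, C3 and S4, and the partner offers two ends, C8 and N6. That leaves two ways to match them. In one pairing, C8 goes to C3 and N6 goes to S4: `C[C:3]#[N+:1][S-:4].FC(F)(F)[N:6]=[CH2:8]>>C[C:3]1=[N:1][S:4][N:6](C(F)(F)F)[CH2:8]1`. The carbon to dipole carbon path: this way round is one of two ways in which these two partners could add; calculation alone does not settle which way such partners take in an experiment. Here C3-C8 and S4-N6 form. Reading round the new ring, we meet S4 between the two nitrogens, N1 and N6.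

In the other pairing, the carbon to dipole sulfur path, C8 goes to S4 and N6 goes to C3: `C[C:3]#[N+:1][S-:4].FC(F)(F)[N:6]=[CH2:8]>>C[C:3]1=[N:1][S:4][CH2:8][N:6]1C(F)(F)F`. Here C3-N6 and S4-C8 form. Now we meet C3 between the two nitrogens, and S4 is bonded to N1 and C8.

Either way the product is a five-membered ring. In both drawings the triple bond between C3 and N1 ends up double, and the double bond between C8 and N6 ends up single. Two bonds form on each path, and none breaks as drawn. What differs is the partner of each end.

So we have three open questions. How far have the new bonds come at each saddle point? How high does each saddle point stand? And how do the two rings compare in energy?

Our ruler for the new bonds needs a definition: by bond order is meant the Wiberg bond order in the IAO basis, at B3LYP-D3(BJ)/def2-SVP. Take the pairing of C8 with C3 again. C3-C8 stands at 37% of its change in bond order at the transition state of the carbon to dipole carbon path, and S4-N6 stands at 24% of its change in bond order. Now we turn to the pairing of C8 with S4. C3-N6 stands at 24% of its change in bond order at the transition state of the carbon to dipole sulfur path, and S4-C8 stands at 36% of its change in bond order.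

For the heights we fix the convention: the level is ωB97M-V/def2-TZVP//B3LYP-D3(BJ)/def2-SVP in the gas phase and the energies are given in electronic energy, unless something else is named; a barrier is counted from the separated molecules. Setting the two saddle points side by side, from the carbon to dipole carbon path to the carbon to dipole sulfur path the barrier in electronic energy above the separated molecules at ωB97M-V/def2-TZVP//B3LYP-D3(BJ)/def2-SVP in the gas phase goes down by 11.5 kcal/mol, from 11.7 kcal/mol to 0.2 kcal/mol. The carbon to dipole sulfur path is favoured over the carbon to dipole carbon path, of the paths computed.

What sets the two saddle points apart? Where do they stand along their paths? The transition state is early in both paths. And what of the two forming bonds, read as a pair on each path? The two paths are about the same in the mean share of their change in bond order that the two forming bonds have made and the synchronicity, all at the transition state.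

We still have the two rings on the board, `CC1=NSN(C(F)(F)F)C1` and `CC1=NSCN1C(F)(F)F`, and the question of their energies. The reaction energy in electronic energy between the separate, relaxed molecules of the two sides at ωB97M-V/def2-TZVP//B3LYP-D3(BJ)/def2-SVP in the gas phase on the carbon to dipole sulfur path, -47.4 kcal/mol, is lower than that on the carbon to dipole carbon path, -39.9 kcal/mol.

How far does the gap between the barriers hang on the method? We look at the barriers once more. The barrier in electronic energy above the separated molecules at B3LYP-D3(BJ)/def2-SVP in the gas phase on the carbon to dipole carbon path, 6.2 kcal/mol, is higher than that on the carbon to dipole sulfur path, -3.5 kcal/mol.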